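Let us begin with what the forecaster could see: the structures, the two bonds that change, the level and medium of the calculation, and what was asked. It could see no number of the calculation. We draw the reaction on the board: `c1(ccc(OCC)cc1)/C=C/C(=O)N/N=c1/[nH][n:2]cc2ccccc12.[Cl:7][CH2:9]C(=O)NC>>CCOc1ccc(cc1)/C=C/C(=O)N/N=c1\c2ccccc2c[n+:2]([nH]1)[CH2:9]C(NC)=O.[Cl-:7]`

In kind, the step is a substitution of halide by the ring nitrogen of a pyridine-type heteroarene.

On the left the substrate offers N2, a ring nitrogen with no hydrogen on it, beside a ring nitrogen that bears one. The chloroacetamide offers C9, a methylene carbon that bears Cl7 and stands next to the carbonyl group. On the right N2 carries a positive charge and a bond to C9, and chloride stands alone. N2-C9 forms and C9-Cl7 breaks.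

Now we follow the forecaster's thinking. The forecaster reasoned that making a cation and an anion from two neutral partners should be costly. It reasoned that the carbonyl group next to C9 should activate that carbon. The forecaster thought, probably wrongly, that N2 should beat a simple pyridine as a nucleophile because the neighbouring nitrogen-hydrogen group and the conjugated exocyclic unit could delocalize the developing positive charge; in fact that nitrogen-hydrogen group withdraws inductively and cannot take over the charge by resonance. It expected the departing chloride to find help from the adjacent ring nitrogen-hydrogen group and possibly the amide nitrogen-hydrogen group. The forecaster concluded that these features should bring the barrier down. The forecaster expected C9-Cl7 to be strongly stretched at the saddle point because charge separation should be costly. It expected N2-C9 to stay long there because an activated carbon and what it took for a good nucleophile should need no very close approach.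

We turn now to the calculation. A neural network potential named OrbMol v2 supplied both energies and geometries. For the energies, the scale is gas-phase electronic energy, from the complex of the two partners, where nothing else is named.

How high is the saddle point? The calculation arrives at a barrier that comes to 35.8 kcal/mol. The blind guess of 22.0 kcal/mol for the barrier came out 13.8 kcal/mol too low. The barrier comes from a single starting conformer.

For the bonds themselves, the charges and the Wiberg bond orders are from GFN2-xTB. We write up an N2-C9 bond order of 0.38 at the saddle point and a C9-Cl7 bond order of 0.48.

Now the distances, with the forming bond on the left of the board. There we mark N2-C9 measuring 1.47 Å at the path's end, and beside it N2-C9 measuring 1.94 Å in the transition structure. The forecast of 2.02 Å for N2-C9 ended up 0.08 Å too long.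

On the right of the board goes the breaking bond, with C9-Cl7 of length 1.79 Å in the path's first minimum, then C9-Cl7 measuring 2.36 Å in the transition structure. The guess of 2.32 Å for C9-Cl7 lay 0.04 Å too short. The potential mimics ωB97M-V/def2-TZVPD.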